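We begin with the groups on the reacting atoms, so here is the step as drawn: `CN(C)C(=O)[C:4]([CH:7]=[CH2:2])=[CH2:6].FC(F)[CH:3]=[O:8]>>CN(C)C(=O)[C:4]1=[CH:7][CH2:2][C@H:3](C(F)F)[O:8][CH2:6]1`. The diene runs through C2, C7, C4 and C6, with a methylene end at C2 and another at C6. The dimethylamide group stands on C4, one of the two inner carbons. On the other partner, C3 carries the difluoromethyl group and is doubly bonded to O8. Reading across the arrow, C2-C3 and C6-O8 form. C7-C4 rises to a double bond, while C2-C7, C4-C6 and C3-O8 each drop to a single bond. The product holds a six-membered ring containing O8.

The step drawn here, read from left to right, is a hetero-Diels-Alder reaction of a diene with a heterodienophile.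

From the structures one would expect the dimethylamide group to pull density out of the diene. The forecaster judged the electronic matching to be mediocre. The forecaster reasoned that the difluoromethyl group would make C3 strongly electrophilic, and that the resulting charge transfer would lower the barrier. The forecaster argued that a carbonyl was a poorer partner than an alkene, and, mistakenly, that ring closure would cost the amide some conjugation; in fact the amide is conjugated with the C4-C6 double bond before the step and with the C7-C4 double bond after it. The forecaster concluded that the barrier should stay above the range of good all-carbon pairs. For the energy of the whole step, the forecaster reasoned that pi bonds were being traded for sigma bonds. It expected the carbonyl exchange to pay less than the all-carbon case, and it expected the step to release energy.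

Now we need a convention for our numbers: unless something else is named, an energy here is an electronic energy at ωB97M-V/def2-TZVP on geometries from B3LYP-D3(BJ)/def2-SVP in the gas phase and a barrier is counted from the separated molecules. At the saddle point the reacting atoms form a ring of six atoms, in an exo arrangement. For the climb itself, the blind forecast of 23.0 kcal/mol for the barrier in electronic energy above the separated molecules at ωB97M-V/def2-TZVP//B3LYP-D3(BJ)/def2-SVP in the gas phase proved 6.1 kcal/mol too high. The calculation places this saddle point at a 16.9 kcal/mol barrier in electronic energy above the separated molecules at ωB97M-V/def2-TZVP//B3LYP-D3(BJ)/def2-SVP in the gas phase.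

Next we hold the structures still and vary the level of theory. On the geometries optimised at B3LYP-D3(BJ)/def2-SVP, the saddle point's and those of the minima on both sides, the barrier in electronic energy above the separated molecules in the gas phase comes to 8.8 kcal/mol at B3LYP-D3(BJ)/def2-SVP, 6.9 kcal/mol at PBE0-D3(BJ)/def2-SVP, 11.9 kcal/mol at PBE0-D3(BJ)/def2-TZVP, 18.6 kcal/mol at ωB97X-D/def2-TZVP and 16.9 kcal/mol at ωB97M-V/def2-TZVP. We can take the shifts one at a time, each counted against the level that made the geometries. First, going from B3LYP-D3(BJ)/def2-SVP to PBE0-D3(BJ)/def2-SVP//B3LYP-D3(BJ)/def2-SVP, in electronic energy in the gas phase, lowers the barrier, counted from the separated molecules, by 1.9 kcal/mol. Next, going from B3LYP-D3(BJ)/def2-SVP to PBE0-D3(BJ)/def2-TZVP//B3LYP-D3(BJ)/def2-SVP, in electronic energy in the gas phase, raises the barrier, counted from the separated molecules, by 3.1 kcal/mol. Finally, going from B3LYP-D3(BJ)/def2-SVP to ωB97X-D/def2-TZVP//B3LYP-D3(BJ)/def2-SVP, in electronic energy in the gas phase, raises the barrier, counted from the separated molecules, by 9.8 kcal/mol.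

That leaves the question of where the step leads. The blind forecast of -21.0 kcal/mol for the reaction energy in electronic energy between the separate, relaxed molecules of the two sides at ωB97M-V/def2-TZVP//B3LYP-D3(BJ)/def2-SVP in the gas phase proved 14.7 kcal/mol too high. The calculation has a reaction energy of -35.7 kcal/mol in electronic energy between the separate, relaxed molecules of the two sides at ωB97M-V/def2-TZVP//B3LYP-D3(BJ)/def2-SVP in the gas phase. The path itself has a reaction energy of -30.4 kcal/mol in electronic energy between the minima at the two ends of the path at ωB97M-V/def2-TZVP//B3LYP-D3(BJ)/def2-SVP in the gas phase. The same path also carries a reaction energy of -27.8 kcal/mol in electronic energy between the minima at the two ends of the path at B3LYP-D3(BJ)/def2-SVP in the gas phase.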